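Read off the drawn structures, the cyanomethyl member `N#CC[C@@H:9]1[CH2:3][C@H:5]2[CH:10]=[CH:4][C@@H:6]1[CH:2]=[CH:7]2` and the acetyl(methyl)amino member `CC(=O)N(C)[C@@H:9]1[CH2:3][C@H:5]2[CH:10]=[CH:4][C@@H:6]1[CH:2]=[CH:7]2` share one bicyclic frame. The bridgeheads C5 and C6 are linked by three bridges: the alkene bridges C10-C4 and C2-C7, and the saturated bridge C9-C3. The two molecules differ only in the group on C9. In the cyanomethyl member a methylene stands between C9 and the cyano group. In the acetyl(methyl)amino member the amide nitrogen is bonded directly to C9. The reaction of the first is drawn as `N#CC[C@@H:9]1[CH2:3][C@H:5]2[CH:10]=[CH:4][C@@H:6]1[CH:2]=[CH:7]2>>N#CC[CH:9]=[CH2:3].[cH:5]1[cH:10][cH:4][cH:6][cH:2][cH:7]1`, and the second is drawn alike, with `[CH2:3]=[CH:9]N(C)C(C)=O` as its alkene. In each, C5-C3 and C6-C9 break, C9-C3 rises to a double bond, and the six carbons of the other two bridges and the bridgeheads become benzene. The group that varies therefore stands on an atom that loses a bond.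

The forecaster reasoned that the nitrogen lone pair would feed electron density into C9 as C6-C9 loosened. It argued that the same lone pair would conjugate with the developing double bond. Part of the product's stabilization would then be present at the transition state. The methylene of the cyanomethyl member was thought to insulate the cyano group from C9. The forecaster expected the acetyl(methyl)amino member to have the lower barrier and put a figure on the gap.

Now the barriers. Unless something else is named, an energy here is an electronic energy at ωB97M-V/def2-TZVP on geometries from B3LYP-D3(BJ)/def2-SVP in the gas phase and a barrier is counted from the reactant at its lowest located minimum. The blind forecast that the acetyl(methyl)amino member would have the lower barrier holds: the barrier in electronic energy above the reactant at its lowest located minimum at ωB97M-V/def2-TZVP//B3LYP-D3(BJ)/def2-SVP in the gas phase for the cyanomethyl member, 35.6 kcal/mol, is higher than that for the acetyl(methyl)amino member, 32.9 kcal/mol. The blind forecast of 3.0 kcal/mol for the gap by which the acetyl(methyl)amino member would lie below the other, both barriers taken in electronic energy above the reactant at its lowest located minimum at ωB97M-V/def2-TZVP//B3LYP-D3(BJ)/def2-SVP in the gas phase, came out 0.3 kcal/mol too large, which counts as a hit. Set out from one member to the other, the barrier in electronic energy above the reactant at its lowest located minimum at ωB97M-V/def2-TZVP//B3LYP-D3(BJ)/def2-SVP in the gas phase of the acetyl(methyl)amino member lies 2.7 kcal/mol below that of the cyanomethyl member.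

The two transition states can now be taken atom by atom and bond by bond, and by bond order is meant the Wiberg bond order in the IAO basis, by charge the IAO charge, at B3LYP-D3(BJ)/def2-SVP. The bond at the changed atom, C6-C9, comes up for inspection together with the atoms at the other reacting positions. The two members are about the same in the share of its change in bond order that C6-C9 has made, the charge on C5, the charge on C6 and the charge on C3, all at the transition state. The second breaking bond is C5-C3, away from the group. The share of its change in bond order that C5-C3 has made at the transition state of the cyanomethyl member, 47%, is larger than that at the transition state of the acetyl(methyl)amino member, 41%. Within the cyanomethyl member the two breaking bonds can be set against each other: at the transition state of the cyanomethyl member, C6-C9 and C5-C3 are about equally far along. On the path as a whole, the transition state is central in both members.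

C9 itself carries the group, and its charge is the remaining point of contrast at the saddle. The charge on C9 at the transition state of the cyanomethyl member, -0.13 e, is more negative than that at the transition state of the acetyl(methyl)amino member, -0.04 e.

Each step ends in benzene and an alkene that keeps the varied group. The reaction energy in electronic energy between the separate, relaxed molecules of the two sides at ωB97M-V/def2-TZVP//B3LYP-D3(BJ)/def2-SVP in the gas phase for the acetyl(methyl)amino member, -7.2 kcal/mol, is lower than that for the cyanomethyl member, 0.6 kcal/mol. The geometries come with barriers of their own, which the reader may set beside those above: the barrier in electronic energy above the reactant at its lowest located minimum at B3LYP-D3(BJ)/def2-SVP in the gas phase for the acetyl(methyl)amino member, 25.6 kcal/mol, is lower than that for the cyanomethyl member, 28.6 kcal/mol.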